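`C[CH:2]([CH:6]=O)[C:7](N)=[O:9]`

Both molecules carry a methyl group on C2, and C2 is also bonded to the amide carbon C7, whose oxygen is O9. C2 is bonded as well to the carbonyl carbon C6, and there the two differ: `C[CH:2]([CH:6]=O)[C:7](N)=[O:9]`, the hydrogen member, has a hydrogen on C6, and `C[CH:2]([C:7](N)=[O:9])[C:6](N)=O`, the amino member, has an amino group on C6 in its place.

What happens in the step can also be read off the drawings. C6-O9 forms and C2-C6 breaks, and C2-C7 rises to a double bond as C7-O9 drops to a single bond. The reacting atoms C2, C6, O9 and C7 form a ring of four atoms at the transition state. The varied group sits directly on C6, an atom that gains one bond and loses another in the same step.

What should that group do to the barrier? The forecaster reasoned that everything would turn on how willingly C6 accepts O9 and gives up its planar carbonyl character. A formyl carbon should be small and strongly electrophilic, with little to sacrifice when it pyramidalizes. A carboxamide carbon should be the opposite, since the nitrogen lone pair would delocalize into the carbonyl and make bending it out of plane costly. The forecaster expected the hydrogen member to have the lower barrier, by a margin typical of the difference between an aldehyde and an amide carbonyl as electrophiles in a constrained transition state.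

Now the two barriers. The level is ωB97M-V/def2-TZVP//B3LYP-D3(BJ)/def2-SVP in the gas phase and the energies are given in electronic energy, unless something else is named; a barrier is counted from the minimum at the reactant end of the path. The blind forecast that the hydrogen member would have the lower barrier holds: the barrier in electronic energy above the minimum at the reactant end of the path at ωB97M-V/def2-TZVP//B3LYP-D3(BJ)/def2-SVP in the gas phase for the amino member, 68.2 kcal/mol, is higher than that for the hydrogen member, 53.3 kcal/mol.

Next, the gap itself: the barrier in electronic energy above the minimum at the reactant end of the path at ωB97M-V/def2-TZVP//B3LYP-D3(BJ)/def2-SVP in the gas phase of the amino member lies 14.9 kcal/mol above that of the hydrogen member. The blind forecast of 7.0 kcal/mol for the gap by which the hydrogen member would lie below the other, both barriers taken in electronic energy above the minimum at the reactant end of the path at ωB97M-V/def2-TZVP//B3LYP-D3(BJ)/def2-SVP in the gas phase, came out 7.9 kcal/mol too small.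

Attention turns to the transition states. The varied group stands on C6, and the two bonds at C6 are the ones to ask about: how far has C6-O9 come in each member, and how far has C2-C6 gone? By bond order is meant the Wiberg bond order in the IAO basis, by charge the IAO charge, at B3LYP-D3(BJ)/def2-SVP. The two members are about the same in the share of its change in bond order that C6-O9 has made, the share of its change in bond order that C2-C6 has made, the charge on C2 and the charge on O9, all at the transition state.

What charge does C6 itself carry there? The charge on C6 at the transition state of the amino member, 0.54 e, is more positive than that at the transition state of the hydrogen member, 0.34 e.

Where does the transition state stand along the path? The transition state is central in both members.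

And how does each step end? The reaction energy in electronic energy between the minima at the two ends of the path at ωB97M-V/def2-TZVP//B3LYP-D3(BJ)/def2-SVP in the gas phase for the amino member, 23.7 kcal/mol, is higher than that for the hydrogen member, 17.3 kcal/mol.

The geometry calculation has barriers of its own. It gives a barrier of 51.6 kcal/mol in electronic energy above the minimum at the reactant end of the path at B3LYP-D3(BJ)/def2-SVP in the gas phase for the hydrogen member. Beside it stands a barrier of 67.6 kcal/mol in electronic energy above the minimum at the reactant end of the path at B3LYP-D3(BJ)/def2-SVP in the gas phase for the amino member.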